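Two molecules meet in `[N-:7]=[N+:5]=[O:2].C[C:3](C1CC1)=[CH2:9]>>C[C@@:3]1(C2CC2)[O:2][N:5]=[N:7][CH2:9]1`. On the alkene, C3 carries a methyl group and a cyclopropyl ring, and C9, its partner in the double bond, is a methylene end. On the other molecule, O2 and N7 are the two ends of a chain of three atoms, with N5 in the middle.

As drawn, from left to right, this step is a 1,3-dipolar cycloaddition of nitrous oxide to an alkene.

Which atoms join? Two bonds form: O2-C3 and N7-C9. The oxygen end goes to the carbon that bears both groups, and the nitrogen end goes to the methylene carbon. C3-C9 drops to a single bond. O2-N5 drops to a single bond. At the saddle point the reacting atoms form a ring of five atoms. That saddle point and the minima on both sides were optimised at B3LYP-D3(BJ)/def2-SVP; every other level in this text is a single point on those structures.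

How high is the barrier on those structures, and what does each single point give for it? Here the level is B3LYP-D3(BJ)/def2-SVP in the gas phase, energies are told in electronic energy and a barrier is measured from the separated molecules, save where something else is named. The calculation gives the step a 21.5 kcal/mol barrier at B3LYP-D3(BJ)/def2-SVP in the gas phase, in electronic energy, above the separated molecules. The single points on the same structures begin with a 19.1 kcal/mol barrier at B3LYP-D3(BJ)/6-31G(d)//B3LYP-D3(BJ)/def2-SVP in the gas phase, in electronic energy, above the separated molecules. The series goes on with a 24.7 kcal/mol barrier at B3LYP-D3(BJ)/def2-TZVP//B3LYP-D3(BJ)/def2-SVP in the gas phase, in electronic energy, above the separated molecules. Then comes a 30.1 kcal/mol barrier at M06-2X/def2-TZVP//B3LYP-D3(BJ)/def2-SVP in the gas phase, in electronic energy, above the separated molecules. The series closes with a 26.4 kcal/mol barrier at ωB97X-D/6-311+G(d,p)//B3LYP-D3(BJ)/def2-SVP in the gas phase, in electronic energy, above the separated molecules.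

What then of the energy between the two sides, the separate molecules on the left and the product on the right? For the step as drawn, the calculation arrives at a -10.4 kcal/mol reaction energy at B3LYP-D3(BJ)/def2-SVP in the gas phase, in electronic energy, between the separate, relaxed molecules of the two sides. The single points, in the same order, open with a -14.9 kcal/mol reaction energy at B3LYP-D3(BJ)/6-31G(d)//B3LYP-D3(BJ)/def2-SVP in the gas phase, in electronic energy, between the separate, relaxed molecules of the two sides. Next stands a -5.8 kcal/mol reaction energy at B3LYP-D3(BJ)/def2-TZVP//B3LYP-D3(BJ)/def2-SVP in the gas phase, in electronic energy, between the separate, relaxed molecules of the two sides. Then comes a -12.5 kcal/mol reaction energy at M06-2X/def2-TZVP//B3LYP-D3(BJ)/def2-SVP in the gas phase, in electronic energy, between the separate, relaxed molecules of the two sides. The closing entry is a -13.4 kcal/mol reaction energy at ωB97X-D/6-311+G(d,p)//B3LYP-D3(BJ)/def2-SVP in the gas phase, in electronic energy, between the separate, relaxed molecules of the two sides.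

That leaves the barriers set against the level on which the structures were optimised. How far from that reference does each single point lie? With B3LYP-D3(BJ)/def2-SVP as the reference, B3LYP-D3(BJ)/6-31G(d)//B3LYP-D3(BJ)/def2-SVP gives a barrier, counted from the separated molecules, that is 2.4 kcal/mol lower, in electronic energy in the gas phase. For the next one, with B3LYP-D3(BJ)/def2-SVP as the reference, B3LYP-D3(BJ)/def2-TZVP//B3LYP-D3(BJ)/def2-SVP gives a barrier, counted from the separated molecules, that is 3.2 kcal/mol higher, in electronic energy in the gas phase. For the third, with B3LYP-D3(BJ)/def2-SVP as the reference, M06-2X/def2-TZVP//B3LYP-D3(BJ)/def2-SVP gives a barrier, counted from the separated molecules, that is 8.6 kcal/mol higher, in electronic energy in the gas phase. And for the closing single point, with B3LYP-D3(BJ)/def2-SVP as the reference, ωB97X-D/6-311+G(d,p)//B3LYP-D3(BJ)/def2-SVP gives a barrier, counted from the separated molecules, that is 4.9 kcal/mol higher, in electronic energy in the gas phase.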